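`CO[C:8]([CH:1]=[CH2:9])=[CH2:6].C[N:2]=[O:4]`

Let us draw the ring of atoms in which the bonds change: C9, C1, C8, C6, O4, N2, and back to C9, a ring of six atoms at the saddle point, in the exo arrangement. The diene is `CO[C:8]([CH:1]=[CH2:9])=[CH2:6]`, with the methoxy group on C8, and its partner is `C[N:2]=[O:4]`, with a methyl group on N2. Two bonds form: C9-N2 forms at one end of the diene and C6-O4 forms at the other. Inside the diene, C9-C1 drops to a single bond, C8-C6 drops to a single bond, and C1-C8 rises to a double bond. N2-O4 drops to a single bond. What we get is `CO[C:8]1=[CH:1][CH2:9][N:2](C)[O:4][CH2:6]1`, with nitrogen and oxygen as neighbours in the new ring.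

How high is the saddle point above the two molecules, and how much energy does the ring closure give back? Before any value goes on the board we fix our convention: what follows is electronic energy at B3LYP-D3(BJ)/def2-SVP in the gas phase wherever nothing else is named, with each barrier counted from the separated molecules. With the geometries optimised there, we have a barrier in electronic energy above the separated molecules at B3LYP-D3(BJ)/def2-SVP in the gas phase that comes to 13.4 kcal/mol. For the whole step the calculation finds a reaction energy in electronic energy between the separate, relaxed molecules of the two sides at B3LYP-D3(BJ)/def2-SVP in the gas phase that comes to -36.2 kcal/mol.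

What does the same saddle point cost at the other levels, as single points on these structures? We begin by taking the dispersion term out and keeping everything else, which leaves a barrier in electronic energy above the separated molecules at B3LYP/def2-SVP//B3LYP-D3(BJ)/def2-SVP in the gas phase that comes to 19.0 kcal/mol. Here at B3LYP-D3(BJ)/def2-SVP, in electronic energy, the D3(BJ) dispersion term lowers the barrier, counted from the separated molecules, by 5.6 kcal/mol. Next we change the basis set and write down a barrier in electronic energy above the separated molecules at B3LYP/6-31G(d)//B3LYP-D3(BJ)/def2-SVP in the gas phase that comes to 18.7 kcal/mol. As for the difference, set against B3LYP-D3(BJ)/def2-SVP, B3LYP/6-31G(d)//B3LYP-D3(BJ)/def2-SVP raises the barrier, counted from the separated molecules, by 5.3 kcal/mol, both in electronic energy in the gas phase.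

Now we keep that basis set and change the functional, and the board shows a barrier in electronic energy above the separated molecules at M06-2X/6-31G(d)//B3LYP-D3(BJ)/def2-SVP in the gas phase that comes to 20.3 kcal/mol. The reaction energy goes beside it as a reaction energy in electronic energy between the separate, relaxed molecules of the two sides at M06-2X/6-31G(d)//B3LYP-D3(BJ)/def2-SVP in the gas phase that comes to -41.5 kcal/mol. For the barrier, set against B3LYP-D3(BJ)/def2-SVP, M06-2X/6-31G(d)//B3LYP-D3(BJ)/def2-SVP raises the barrier, counted from the separated molecules, by 6.9 kcal/mol, both in electronic energy in the gas phase. With the triple-zeta basis set, set against B3LYP-D3(BJ)/def2-SVP, M06-2X/def2-TZVP//B3LYP-D3(BJ)/def2-SVP raises the barrier, counted from the separated molecules, by 10.4 kcal/mol, both in electronic energy in the gas phase. One level remains, and there set against B3LYP-D3(BJ)/def2-SVP, ωB97X-D/6-311+G(d,p)//B3LYP-D3(BJ)/def2-SVP raises the barrier, counted from the separated molecules, by 8.1 kcal/mol, both in electronic energy in the gas phase.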